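Every bond and every ring persists across this step, and start and end carry one drawing: `c1(cccc2n(C(=O)c3c(cccc3Cl)C(F)(F)F)[n:2][c:9](-[c:3]3[c:6]([F:7])cc(c[cH:8]3)C(=O)O)[c:4]12)[F:5]`. The energies and geometries are those of OrbMol v2, a neural network potential. A benzene ring bearing a carboxylic acid opposite C3 joins through C3 to C9, a carbon of the pyrazole ring in an indazole. The indazole nitrogen bonded to N2 carries a benzoyl group, whose ring holds a chlorine and a trifluoromethyl group on the carbons flanking its attachment. On the benzo ring of the indazole, F5 sits on the carbon bonded to C4. The motion is a rotation about the bond between two aromatic rings, through the plane. Next to the axis, C4 belongs to a fused ring, N2 is bare, C6 bears a fluorine and C8 bears a hydrogen. Going through the plane brings C4 past C8 and N2 past C6. A second flat form, C4 beside C6, was left out. The drawing leaves several matters open. How far does the ring pair turn between the start and the crossing? Which atoms come nearest on each edge of the crossing? Does the axis bond stretch, and does the angle at C9 open or close as the rings pass? How much energy does the crossing take, and do the end forms lie level? At the top of the barrier the twist about C9-C3 comes to 0°; it is about 45° in the starting form and about 45° in the final form. The torsion C4-C9-C3-C6 is 180° at the top of the barrier. On the edge where C4 faces C8, the closest contact at the top of the barrier is F5···H8 at 1.97 Å. Where N2 passes C6, the nearest approach is N2···F7 at 2.56 Å. The angle N2-C9-C3 is 121° in the starting form, 118° at the top of the barrier and 121° in the final form. C9-C3 is 1.47 Å in the starting form, 1.48 Å at the top of the barrier and 1.47 Å in the final form. Gas-phase electronic energy is meant, measured from the starting form. The passage from the starting form demands a climb of 3.9 kcal/mol to the saddle point. The path was followed from a single initial conformer. The end lies at 0.2 kcal/mol against the start, which counts as level. The potential mimics ωB97M-V/def2-TZVPD.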